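`Br[C:5]#[N+:2][O-:1].COC[C:9](C)=[CH2:4]`

Start from the drawing. Bromine sits on C5, which is triple-bonded to N2, and O1 on N2 carries the formal negative charge. On the alkene, C4 is a methylene end, while C9 bears a methyl group and a methoxymethyl group. The step as drawn: `Br[C:5]#[N+:2][O-:1].COC[C:9](C)=[CH2:4]>>COC[C@:9]1(C)[O:1][N:2]=[C:5](Br)[CH2:4]1`. As drawn, from left to right, this step is a 1,3-dipolar cycloaddition of a nitrile oxide to an alkene. Two bonds form, C5-C4 and O1-C9, and the product ring has five atoms: O1, N2, C5, C4 and C9.

From the structures one would expect bromine to lower the frontier orbitals of the dipole, and that should give a good electronic match with the alkene. The forecaster expected a price at C9 as that carbon pyramidalizes, mistakenly supposing that its two groups swing toward the dipole, when in fact they bend away from it. The forecaster reasoned that the quaternary centre would put the barrier above that of an unsubstituted alkene. The forecaster argued that two new sigma bonds would replace a carbon-carbon pi bond and the weak pi system of the dipole. It expected a strongly exothermic step, with some cost for the fully substituted carbon.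

Time for energies, and one convention first: unless something else is named, an energy here is an electronic energy at ωB97M-V/def2-TZVP on geometries from B3LYP-D3(BJ)/def2-SVP in the gas phase and a barrier is counted from the separated molecules. The calculation gives a 9.8 kcal/mol barrier at ωB97M-V/def2-TZVP//B3LYP-D3(BJ)/def2-SVP in the gas phase, in electronic energy, above the separated molecules. The blind forecast of 12.0 kcal/mol for the barrier in electronic energy above the separated molecules at ωB97M-V/def2-TZVP//B3LYP-D3(BJ)/def2-SVP in the gas phase came out 2.2 kcal/mol too high.

The barrier also depends on where the count begins. The partners can sit as a complex at the reactant end of the path, and that minimum is a second zero. The same saddle point carries a 13.4 kcal/mol barrier at ωB97M-V/def2-TZVP//B3LYP-D3(BJ)/def2-SVP in the gas phase, in electronic energy, above the complex of the two partners. The two zeros can also be compared at the level of the geometries. Counted from the complex of the two partners the barrier in electronic energy at B3LYP-D3(BJ)/def2-SVP in the gas phase is 5.7 kcal/mol higher than counted from the separated molecules. One caution: in a basis of this size each partner borrows the other's basis functions once the two are close, which lowers the complex and the transition state by a few kcal/mol against the separated molecules (basis-set superposition).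

Next, the same geometries under other levels. The barrier in electronic energy above the separated molecules in the gas phase, always with the saddle point and the minima on both sides as optimised at B3LYP-D3(BJ)/def2-SVP, comes to 4.8 kcal/mol at B3LYP-D3(BJ)/def2-SVP, 8.6 kcal/mol at B3LYP/6-31G(d), 7.3 kcal/mol at PBE0-D3(BJ)/def2-TZVP and 9.8 kcal/mol at ωB97M-V/def2-TZVP. Set against the optimisation level, from B3LYP-D3(BJ)/def2-SVP to B3LYP/6-31G(d)//B3LYP-D3(BJ)/def2-SVP the barrier, counted from the separated molecules, rises by 3.8 kcal/mol; both barriers are in electronic energy in the gas phase. Likewise, from B3LYP-D3(BJ)/def2-SVP to PBE0-D3(BJ)/def2-TZVP//B3LYP-D3(BJ)/def2-SVP the barrier, counted from the separated molecules, rises by 2.5 kcal/mol; both barriers are in electronic energy in the gas phase.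

Solvent comes last, and there are four cases to note. With acetonitrile, the barrier, counted from the separated molecules, rises by 1.6 kcal/mol on the way from the gas phase into a conductor-like polarizable continuum model of acetonitrile, at B3LYP-D3(BJ)/def2-SVP, in electronic energy. The second acetonitrile model reads differently: the barrier, counted from the separated molecules, moves by 0.4 kcal/mol on the way from the gas phase into the SMD (solvation model based on density) continuum model of acetonitrile, at B3LYP-D3(BJ)/def2-SVP, in electronic energy: the two values count as about the same. Turning to toluene, the barrier, counted from the separated molecules, moves by 0.9 kcal/mol on the way from the gas phase into a conductor-like polarizable continuum model of toluene, at B3LYP-D3(BJ)/def2-SVP, in electronic energy: the two values count as about the same. With its second model, the barrier, counted from the separated molecules, moves by 0.5 kcal/mol on the way from the gas phase into the SMD (solvation model based on density) continuum model of toluene, at B3LYP-D3(BJ)/def2-SVP, in electronic energy: the two values count as about the same.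

Finally, where the step leads. The two sides differ by a -61.2 kcal/mol reaction energy at ωB97M-V/def2-TZVP//B3LYP-D3(BJ)/def2-SVP in the gas phase, in electronic energy, between the separate, relaxed molecules of the two sides. The blind forecast of -41.0 kcal/mol for the reaction energy in electronic energy between the separate, relaxed molecules of the two sides at ωB97M-V/def2-TZVP//B3LYP-D3(BJ)/def2-SVP in the gas phase came out 20.2 kcal/mol too high. The path itself has a -55.5 kcal/mol reaction energy at ωB97M-V/def2-TZVP//B3LYP-D3(BJ)/def2-SVP in the gas phase, in electronic energy, between the minima at the two ends of the path. The geometry's own level gives a -46.4 kcal/mol reaction energy at B3LYP-D3(BJ)/def2-SVP in the gas phase, in electronic energy, between the minima at the two ends of the path.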